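`C/[CH:4]=[CH:1]\N.C[C:2](=O)[NH2:9]`

Question: what does exchanging the methyl group on C4 for a hydroxy group do to the four-centre addition of an amide to an enamine, and what differs at the two saddle points?

Read the structures as drawn. In the methyl member the reaction is `C/[CH:4]=[CH:1]\N.C[C:2](=O)[NH2:9]>>C[C:2](=O)[CH:1](N)[CH:4](C)[NH2:9]`, in the hydroxy member `C[C:2](=O)[NH2:9].N/[CH:1]=[CH:4]\O>>C[C:2](=O)[C@@H:1](N)[C@@H:4](O)[NH2:9]`. The amide partner `C[C:2]([NH2:9])=O` is common to both. In it C2 bears a methyl group, the carbonyl oxygen and N9. In the alkene partner C1 carries an amino group and C4 carries the group that varies. Between reactants and product C2-C1 forms, N9-C4 forms and C2-N9 breaks, and the double bond C1-C4 drops to a single bond. The four reacting atoms make a ring of four at the saddle point. The varied group sits directly on C4, an atom that receives a new bond to nitrogen, and next to C1.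

From the structures alone, the forecaster reasoned that the methyl group would feed a slight amount of electron density into C4 and offer nothing else. The hydroxy group was expected to push electron density into the alkene, which could make the attack of nitrogen at C4 somewhat harder. The forecaster argued that its proton would find the carbonyl oxygen of the amide, and that this contact would keep the two partners in place and make C2 a better acceptor. It reasoned that the lone pairs on oxygen would stabilise positive charge building on C4. The forecaster judged that these helps would outweigh the extra donation, so the hydroxy member should have the cheaper saddle point by a small margin.

Now the energies are needed, and their convention is this: unless something else is named, an energy here is an electronic energy at B3LYP-D3/TZVP in the gas phase, and a barrier is counted from the separate reactants, each as the data set optimised it on its own. The energies are the RGD1 data set's own, at B3LYP-D3/TZVP; the set assigned each saddle point to its reaction with a trained classifier and reports no path followed from any of them at a DFT level; bond orders and charges are ours, at B3LYP-D3(BJ)/def2-SVP on the data set's geometries. The calculation gives the effect of the exchange: the barrier in electronic energy at B3LYP-D3/TZVP in the gas phase (above the separate reactants, each as the data set optimised it on its own) of the hydroxy member lies 18.1 kcal/mol below that of the methyl member. On which member comes out below: the blind forecast that the hydroxy member would have the lower barrier holds: the barrier in electronic energy at B3LYP-D3/TZVP in the gas phase (above the separate reactants, each as the data set optimised it on its own) for the methyl member, 55.3 kcal/mol, is higher than that for the hydroxy member, 37.2 kcal/mol. On the size of the gap: the blind forecast of 3.0 kcal/mol for the gap by which the hydroxy member would lie below the other, both barriers taken in electronic energy at B3LYP-D3/TZVP in the gas phase (above the separate reactants, each as the data set optimised it on its own), came out 15.1 kcal/mol too small.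

Next come the two saddle points. The group stands on C4. The bond to ask about at that atom is N9-C4, and the calculation gives that N9-C4 at the transition state of the methyl member, 2.04 Å, is shorter than that bond at the transition state of the hydroxy member, 2.18 Å. For the charges and for how far a bond has changed, charges are IAO charges and bond orders are Wiberg bond orders in the IAO basis, at B3LYP-D3(BJ)/def2-SVP on the data set's geometries. At the substituted carbon, the charge on C4 at the transition state of the hydroxy member, 0.23 e, is more positive than that at the transition state of the methyl member, 0.06 e. At the nitrogen that bonds to it, the charge on N9 at the transition state of the methyl member, -0.48 e, is more positive than that at the transition state of the hydroxy member, -0.54 e. Within each member, C2-C1 is further along than N9-C4 at the transition state of the methyl member, and at the transition state of the hydroxy member, C2-C1 is further along than N9-C4. For the remaining quantities of the ring, the two members are about the same in the C2-N9 distance, the charge on C2 and the charge on C1, all at the transition state. On the position of the saddle point, the transition state is central in both members. For the product side the calculation gives that the reaction energy in electronic energy at B3LYP-D3/TZVP in the gas phase (between the molecules of the two sides, each as the data set optimised it on its own) for the hydroxy member, -7.3 kcal/mol, is lower than that for the methyl member, 0.2 kcal/mol.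

One forming bond remains, the carbon-carbon bond at the other corner of the ring, and here C2-C1 at the transition state of the methyl member, 1.88 Å, is longer than that bond at the transition state of the hydroxy member, 1.75 Å. Does the C2-C1 distance at the transition state go along with the barrier in this pair? In this pair the lower barrier in electronic energy at B3LYP-D3/TZVP in the gas phase goes with the shorter C2-C1 distance at the transition state.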